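What has to happen to the bonds when these two molecules become one ring: `CS(=O)(=O)[C:4]([CH:6]=[CH2:9])=[CH2:8].CCOC(=O)[C:1]#[CH:3]>>CCOC(=O)[C:1]1=[CH:3][CH2:8][C:4](S(C)(=O)=O)=[CH:6][CH2:9]1`?

Two bonds have to be made, C9-C1 and C8-C3, and each joins a carbon of one molecule to a carbon of the other. The step drawn here, read from left to right, is a Diels-Alder reaction with an alkyne as the dienophile. Turning an acyl group about its bond to the alkyne carbon can give more than one saddle point, and only one of them is given here, so its barrier is not shown to be the lowest; in a check of twelve reactions of ester and ketone alkynes (b3lyp-d3bj with def2-svp, three starts each, one group turned) two or three were found, the next about as high as the lowest on ten.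

Take the left side of the arrow one molecule at a time. One is `[CH2:9]=[CH:6][C:4](=[CH2:8])S(C)(=O)=O`, a chain of four carbons, C8, C4, C6 and C9, with the double bonds C4-C8 and C9-C6 joined through the single bond C6-C4. C8 and C9 are its two methylene ends. C4 carries a methylsulfonyl group, attached through sulfur, and C6 carries one hydrogen. The other molecule is `[CH:3]#[C:1]C(=O)OCC`, ethyl propiolate, whose triple bond is C1-C3. C3 carries one hydrogen, and C1 carries the ethyl ester group, attached through its carbonyl carbon.

Now look at the right side, `CCOC(=O)[C:1]1=[CH:3][CH2:8][C:4](S(C)(=O)=O)=[CH:6][CH2:9]1`: one molecule with a ring of six carbons, running C1, C3, C8, C4, C6, C9 and back to C1. No bond is gone from the drawing: beside the two new bonds, the changes are in bond order. C4-C8 drops to a single bond, and C9-C6 drops to a single bond. C6-C4 rises to a double bond. C1-C3, triple on the left, is a double bond in the ring. C1 and C4, the ring carbons that carry the ester and the methylsulfonyl group, lie three bonds apart along either path round the ring.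

All energies are electronic energies in the gas phase; a reaction energy is the difference between the separate, relaxed molecules of the two sides; the geometries come from B3LYP-D3(BJ)/def2-SVP and stay the same at both levels. At B3LYP-D3(BJ)/def2-SVP this step's reaction energy is -76.9 kcal/mol; at B3LYP-D3(BJ)/def2-TZVP it is -68.7 kcal/mol: a shift of +8.2 kcal/mol. In this class, with 393 steps counted, the median shift is +7.1 kcal/mol and eight of ten fall between +5.3 kcal/mol and +9.3 kcal/mol; among those counted, this step lies inside that span. On a further step of the class, its reaction energy at B3LYP-D3(BJ)/def2-SVP plus 7.1 kcal/mol stands for the one at B3LYP-D3(BJ)/def2-TZVP; 2.2 kcal/mol is the margin, that span's farthest reach from its median; that margin is on the change of level alone. On this step: -76.9 kcal/mol plus 7.1 kcal/mol gives -69.8 kcal/mol; the value computed at B3LYP-D3(BJ)/def2-TZVP is -68.7 kcal/mol, 1.1 kcal/mol away, inside the margin; if the 7.1 kcal/mol is left out, the gap comes to 8.2 kcal/mol.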